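`CC(=O)[C:7]#[N+:1][O-:3].CO[C:4]#[C:9]C`

Two bonds have to be made here, C7-C9 and O3-C4, and no bond is broken outright. The partners are `CC(=O)[C:7]#[N+:1][O-:3]`, which carries an acetyl group on C7 and runs on through N1 to the negatively charged O3, and `CO[C:4]#[C:9]C`, an alkyne with a methoxy group on C4 and a methyl group on C9. The product is `CO[c:4]1[o:3][n:1][c:7](C(C)=O)[c:9]1C`, a five-membered ring holding O3, N1, C7, C9 and C4. Inside that ring the drawing shows the price of the two new bonds. C7-N1 drops to a double bond from the triple bond of the starting material. C9-C4 drops to a double bond as well. At the transition state the reacting atoms form a ring of five atoms.

The drawing leaves several things open. Where on the path does the top of the climb lie? What do the two new bonds look like at that place? Do they close together, or one after the other? And how high is the climb?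

Two conventions are needed to read what comes next. On the energies: energies are given in electronic energy at B3LYP-D3(BJ)/def2-SVP in the gas phase, unless something else is named, and a barrier is counted from the complex of the two partners. On the bonds: the bond orders are of Wiberg's kind, in the IAO basis.

The place to start is the top itself, and the things to look at there are the two gaps, carbon to carbon and oxygen to carbon. In the computed path, 13% into the stretch of the path in which the bonds change, the electronic energy at B3LYP-D3(BJ)/def2-SVP in the gas phase stands at 13.8 kcal/mol above the complex of the two partners; C7-C9 is 2.05 Å long (bond order 0.33), O3-C4 is 3.38 Å long (0.08). That is the saddle point of the reaction, and the transition state lies at 13% of the stretch of the path in which the bonds change.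

The height of the climb is the figure a synthetic chemist wants next. The geometry's own method gives a 13.8 kcal/mol barrier in electronic energy above the complex of the two partners at B3LYP-D3(BJ)/def2-SVP in the gas phase. A single-point energy on the same structures with the second functional yields an 18.7 kcal/mol barrier in electronic energy above the complex of the two partners at ωB97M-V/def2-TZVP//B3LYP-D3(BJ)/def2-SVP in the gas phase.

Past the top, the oxygen end of the ring is the part to keep an eye on. How does the distance between O3 and C4 stand once the path has moved on to its middle? There, 49% into the stretch of the path in which the bonds change, the electronic energy at B3LYP-D3(BJ)/def2-SVP in the gas phase stands at 0.4 kcal/mol below the complex of the two partners; C7-C9 is 1.53 Å long (bond order 0.89), O3-C4 is 2.69 Å long (0.17).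

That raises the question of sequence. Is there a resting place between the closing of one bond and the closing of the other, something that can be counted as an intermediate? According to the calculation, the path runs in two stages through a single transition state, with no minimum between them. As for the sequence of the two new bonds, along the path O3-C4 lags behind C7-C9.

What remains is the product end, where the ring is closed and both new bonds can be set side by side with the energy of the finished heterocycle. At that end of the computed path, 99% into the stretch of the path in which the bonds change, the electronic energy at B3LYP-D3(BJ)/def2-SVP in the gas phase stands at 56.6 kcal/mol below the complex of the two partners; C7-C9 is 1.44 Å long (bond order 1.17), O3-C4 is 1.41 Å long (1.03).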